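Question: which bonds change in the step `C[C:7](C)=[N+:3](c1cccc(F)c1)[BH3-:5]>>C[CH:7](C)[N:3](c1cccc(F)c1)[BH2:5]`, and what does each side of it contain?

Two methyl groups sit on C7, a phenyl ring with fluorine meta to its nitrogen-bearing carbon sits on N3, and H5 is one of three hydrogens on B5. The step drawn here, read from left to right, is a hydride shift from boron to carbon in the Lewis adduct of a borane and an imine. The step starts from the Lewis adduct of the borane and the imine, and the B-N bond stays; the saddle point and the path are computed here for that adduct alone, in the gas phase.

The molecule on the left, `[BH3-:5][N+:3](=[C:7](C)C)c1cccc(F)c1`, is neutral overall and carries two formal charges, a plus on N3 and a minus on B5. C7 and N3 share a double bond in it, and C7 has no hydrogen. The molecule on the right, `[BH2:5][N:3](c1cccc(F)c1)[CH:7](C)C`, is neutral too and carries no formal charge on any atom. One hydrogen stands on C7 there, H5, and C7 with its two methyl groups makes up an isopropyl group. B5 carries two hydrogens on the right. The new bond on the product side is C7-H5. The bond gone from the reactant side is B5-H5. C7-N3 drops to a single bond. C7 has three bonded atoms on the left and four on the right, and B5 has four on the left and three on the right.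

A single level serves throughout, B3LYP-D3(BJ)/def2-SVP in the gas phase, for geometries and harmonic frequencies too; each reaction energy is the difference between the reactant and the product, each at its lowest located minimum: what the product side has, less what the reactant side has; throughout this class one molecule becomes another. This step's reaction energy: -24.2 kcal/mol in electronic energy, -21.3 kcal/mol with zero-point energy; the correction is +2.9 kcal/mol. Every vibration keeps some energy even at absolute zero, its zero-point energy; as many molecules leave as entered, and what changes is how stiff the vibrations are. Across all classes, over 14,077 computed steps in which one molecule becomes another (none larger than 26 non-hydrogen atoms), 0.0 kcal/mol is the median correction, and from -0.9 kcal/mol to +1.8 kcal/mol lie four in five; for a step whose class is not counted, that gives: the electronic reaction energy as it stands, margin 1.8 kcal/mol. Narrowed to this class (90 counted steps) the median correction is +1.8 kcal/mol and four in five fall between +1.1 kcal/mol and +2.8 kcal/mol; this step lies over that range. Knowing the class sharpens the estimate: add 1.8 kcal/mol to the electronic reaction energy of a further step to reach the one with zero-point energy, margin 1.0 kcal/mol, as far as that range reaches from the median; a margin here is on the correction alone, not on the reaction energy's own accuracy. On this step the coarser rule adds nothing: -24.2 kcal/mol against -21.3 kcal/mol computed, 2.9 kcal/mol apart, outside the coarser rule's margin of 1.8 kcal/mol. By the class's rule the estimate is -24.2 kcal/mol plus 1.8 kcal/mol, or -22.4 kcal/mol: a gap of 1.1 kcal/mol to the computed -21.3 kcal/mol, outside that rule's margin of 1.0 kcal/mol; of the two the class's rule lands nearer.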